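Notes to self, on one step: `C1CC1[N+:3](=[CH2:5])[O-:8].C[C:7]#[C:9]C=O>>C[C:7]1=[C:9](C=O)[CH2:5][N:3](C2CC2)[O:8]1`.

On seeing these structures the forecaster thought that the encounter would be a favourable one for a fast reaction. Before going through that reasoning, I should pin down what is drawn. The step drawn here, read from left to right, is a 1,3-dipolar cycloaddition of a nitrone to an alkyne. Partner A is `[CH2:5]=[N+:3]([O-:8])C1CC1`, which bears N3, C5 and O8, and partner B is `C[C:7]#[C:9]C=O`, which bears C7 and C9.

Reading the drawing: in partner A, N3 carries the cyclopropyl group and a formal positive charge. C5 is a methylene end, double-bonded to N3, and O8 carries the formal negative charge. In partner B, C7 and C9 are joined by the triple bond; C7 bears the methyl group and C9 bears the aldehyde group. Two bonds form, C5-C9 and O8-C7, while C5-N3 drops to a single bond and C7-C9 drops to a double bond. The product is a five-membered ring. The methyl group stays on C7, the aldehyde group stays on C9, and O8 ends up bonded to both N3 and C7.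

Now the forecaster's reasoning, in three parts, starting with the height of the barrier. The forecaster reasoned that the cyclopropyl group would keep the nitrone comparatively electron-rich. It thought that the aldehyde group would lower the empty orbital of the alkyne through conjugation with the triple bond. That pairing should give a moderate barrier, and the forecaster assumed that aligning a linear alkyne with a bent dipole would push the barrier up somewhat.

Next, the lengths of the two forming bonds. The forecaster argued that the aldehyde group would polarise the alkyne and make the methyl-bearing C7 the electrophilic position. It reasoned that O8 would be the more nucleophilic end of the dipole, so the O8-C7 contact should be the more advanced one. It mistakenly supposed that C9 would have to give up its conjugation with the aldehyde as its bond to C5 developed (the product's C7-C9 double bond is still conjugated with that group), and so it expected C5-C9 to stay the longer contact. The forecaster pictured a clear gap between the two lengths.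

Last, the position of the saddle point. The forecaster judged the step strongly exothermic, with two pi bonds traded for two sigma bonds. It concluded that the transition state should come early, with the ring far from closed.

Now the calculation, energies to begin with. Barriers are counted from the separated molecules; unless something else is named they are given in electronic energy, in the gas phase, at ωB97M-V/def2-TZVP//B3LYP-D3(BJ)/def2-SVP. The two sides of the step are separated by a reaction energy of -60.2 kcal/mol in electronic energy between the separate, relaxed molecules of the two sides at ωB97M-V/def2-TZVP//B3LYP-D3(BJ)/def2-SVP in the gas phase. For the climb, the geometry's own method has a barrier of 5.1 kcal/mol in electronic energy above the separated molecules at B3LYP-D3(BJ)/def2-SVP in the gas phase. Next comes a barrier of 9.6 kcal/mol in electronic energy above the separated molecules at ωB97M-V/def2-TZVP//B3LYP-D3(BJ)/def2-SVP in the gas phase. The blind forecast of 13.0 kcal/mol for the barrier in electronic energy above the separated molecules at ωB97M-V/def2-TZVP//B3LYP-D3(BJ)/def2-SVP in the gas phase was 3.4 kcal/mol too high.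

What goes into that climb? Partner A comes with an electronic distortion energy of partner A of 16.4 kcal/mol at B3LYP-D3(BJ)/def2-SVP in the gas phase. Partner B comes with an electronic distortion energy of partner B of 12.0 kcal/mol at B3LYP-D3(BJ)/def2-SVP in the gas phase. Set against these stands an electronic interaction energy of -23.4 kcal/mol between the two distorted partners at the transition state at B3LYP-D3(BJ)/def2-SVP in the gas phase.

On to the geometry. The path has a single stage, and the optimised saddle point carries a single imaginary frequency of 369i cm-1. Take the carbon-carbon contact: the saddle point has C5-C9 at 2.31 Å at the transition state. The forecast of 2.30 Å for C5-C9 was 0.01 Å too short, which counts as a hit. Then the contact through oxygen, where the optimised structure has O8-C7 at 1.92 Å. The forecast of 2.12 Å for O8-C7 was 0.20 Å too long. For scale, the ring closes with C5-C9 at 1.51 Å at the product end of the path and O8-C7 at 1.34 Å. In the imaginary mode, C5-C9 makes up 55% of the stretching of the two forming bonds in the imaginary mode, and O8-C7 makes up 45% of the stretching of the two forming bonds in the imaginary mode.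

Electrons next. Charges are IAO charges and bond orders are Wiberg bond orders in the IAO basis, at B3LYP-D3(BJ)/def2-SVP. Across the saddle point, partner A has given up 0.13 e of charge at the transition state, and partner B has taken up 0.13 e of charge at the transition state. The forming bonds stand at a bond order of 0.27 for C5-C9 at the transition state and a bond order of 0.41 for O8-C7. Alongside these stand a bond order of 1.46 for C5-N3, a bond order of 2.30 for C9-C7 and a bond order of 1.17 for N3-O8.

How far has the ring come? C5-C9 has made 27% of its change in bond order, and O8-C7 has made 36% of its change in bond order. The two forming bonds have made 32% of their change in bond order on average. The blind forecast that the transition state would be early holds: the transition state is early.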